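`CC(C)[S@:8](=[O:9])[S:6][CH2:5]c1ccccc1F`

A: C5 carries an ortho-fluorophenyl ring and H5, S6 links C5 to S8, and S8 bears an isopropyl group and O9: `CC(C)[S@:8](=[O:9])[S:6][CH2:5]c1ccccc1F>>CC(C)[S:8][OH:9].Fc1ccccc1[CH:5]=[S:6]`.

B: Which bonds have to change?

A: H5-C5 breaks, H5-O9 forms and S6-S8 breaks. C5-S6 rises to a double bond, and S8-O9 drops to a single bond. The reacting atoms form a ring of five atoms at the transition state.

A: The step drawn here, read from left to right, is a syn elimination of a thiosulfinate over five centres, giving a thiocarbonyl compound and a sulfenic acid.

B: How high should the barrier be, judging from the structures alone?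

A: The forecaster reasoned that the long and weak S6-S8 bond would make the transition state easy to reach. It expected conjugation with the ring to stabilise the new carbon-sulfur pi bond. The forecaster thought the ortho fluorine would slightly acidify H5.

B: Anything against that?

A: The forecaster argued that the bent hydrogen transfer in the five-membered ring would cost energy, and that the new pi bond would be intrinsically poor.

B: And the energy of the whole step?

A: The forecaster reasoned that the H5-O9 bond would largely pay for the H5-C5 bond. It expected the new pi bond to fall short of repaying the S6-S8 bond, so it judged the step uphill.

B: Then to the calculation. What is the convention?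

A: Here the level is ωB97M-V/def2-TZVP//B3LYP-D3(BJ)/def2-SVP in the gas phase, energies are told in electronic energy and a barrier is measured from the reactant at its lowest located minimum, save where something else is named. The calculation gives a barrier of 25.6 kcal/mol at ωB97M-V/def2-TZVP//B3LYP-D3(BJ)/def2-SVP in the gas phase, in electronic energy, above the reactant at its lowest located minimum. The blind forecast of 28.0 kcal/mol for the barrier in electronic energy above the reactant at its lowest located minimum at ωB97M-V/def2-TZVP//B3LYP-D3(BJ)/def2-SVP in the gas phase lies 2.4 kcal/mol over the calculated value.

B: What happens once the vibrations enter?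

A: Zero-point energy is the vibrational energy that a molecule keeps even in its lowest state. Adding it leaves a barrier of 22.1 kcal/mol at ωB97M-V/def2-TZVP//B3LYP-D3(BJ)/def2-SVP in the gas phase, in electronic energy with zero-point energy, above the reactant at its lowest located minimum. Enthalpy comes to a barrier of 21.8 kcal/mol at ωB97M-V/def2-TZVP//B3LYP-D3(BJ)/def2-SVP in the gas phase, in enthalpy, above the reactant at its lowest located minimum.

B: And free energy?

A: The saddle point stands at a barrier of 22.7 kcal/mol at ωB97M-V/def2-TZVP//B3LYP-D3(BJ)/def2-SVP in the gas phase, in free energy (harmonic, 1 atm), above the reactant at its lowest located minimum. The treatment of the low modes brings a barrier of 22.6 kcal/mol at ωB97M-V/def2-TZVP//B3LYP-D3(BJ)/def2-SVP in the gas phase, in free energy (low modes after Grimme, 1 atm), above the reactant at its lowest located minimum.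

B: Does the standard state matter?

A: The other standard state gives a barrier of 22.7 kcal/mol at ωB97M-V/def2-TZVP//B3LYP-D3(BJ)/def2-SVP in the gas phase, in free energy (harmonic, 1 M), above the reactant at its lowest located minimum. With the low modes treated that way, the figure is a barrier of 22.6 kcal/mol at ωB97M-V/def2-TZVP//B3LYP-D3(BJ)/def2-SVP in the gas phase, in free energy (low modes after Grimme, 1 M), above the reactant at its lowest located minimum.

B: Where does the count begin?

A: Every barrier so far starts from the reactant at its lowest located minimum. The minimum at the reactant end of the path is a second starting point. Counted from there, the calculation has a barrier of 24.8 kcal/mol at ωB97M-V/def2-TZVP//B3LYP-D3(BJ)/def2-SVP in the gas phase, in electronic energy, above the minimum at the reactant end of the path.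

B: Where does the step lead?

A: The step has a 15.4 kcal/mol reaction energy at ωB97M-V/def2-TZVP//B3LYP-D3(BJ)/def2-SVP in the gas phase, in electronic energy, between the minima at the two ends of the path. The path also shows a 5.4 kcal/mol reaction energy at B3LYP-D3(BJ)/def2-SVP in the gas phase, in electronic energy, between the minima at the two ends of the path. The products bring a 19.8 kcal/mol reaction energy at ωB97M-V/def2-TZVP//B3LYP-D3(BJ)/def2-SVP in the gas phase, in electronic energy, between the separate, relaxed molecules of the two sides. The blind forecast of 12.0 kcal/mol for the reaction energy in electronic energy between the separate, relaxed molecules of the two sides at ωB97M-V/def2-TZVP//B3LYP-D3(BJ)/def2-SVP in the gas phase lies 7.8 kcal/mol under the calculated value.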